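Question: what barrier and what reaction energy does each level of theory give for the step drawn below, and what shift does each level bring against the level of the optimisation?

Start with the structures. The six-membered ring of `[cH:9]1[cH:8][cH:4][n:1][n:7][cH:2]1` holds two adjacent nitrogens, N1 and N7. C4 stands next to N1 and C2 next to N7; each of these two carbons carries one hydrogen, and C8 and C9 make up the rest of the ring. The alkene `[CH2:10]=[CH:5]NC(C)=O` has C5 as its substituted end, carrying the nitrogen of an acetyl amide group, and C10 as its methylene end. The step as drawn is `[cH:9]1[cH:8][cH:4][n:1][n:7][cH:2]1.CC(=O)N[CH:5]=[CH2:10]>>CC(=O)N[C@H:5]1[C@H:2]2[CH:9]=[CH:8][C@H:4]([N:1]=[N:7]2)[CH2:10]1`.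

The step drawn here, read from left to right, is a Diels-Alder reaction of an azine with an alkene.

Two bonds form: C4-C10 and C2-C5. In the drawn product, C4-N1, N7-C2, C8-C4 and C9-C2 drop to a single bond, and C10-C5 drops to a single bond as well. N1-N7 rises to a double bond, and so does C9-C8. C2 and C4 are now the bridgeheads of a bicyclic skeleton with three bridges of two atoms each: C9-C8, N1-N7 and C10-C5.

The saddle point and the minima on both sides were optimised at B3LYP-D3(BJ)/def2-SVP, and every other level here is a single point on those structures. How high is the barrier at the level of the optimisation? What does each single point give?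

Energies are given in electronic energy at B3LYP-D3(BJ)/def2-SVP in the gas phase, unless something else is named, and a barrier is counted from the separated molecules. For the optimised structures themselves, the calculation finds a 23.3 kcal/mol barrier in electronic energy above the separated molecules at B3LYP-D3(BJ)/def2-SVP in the gas phase. The two sides of the step stand at a reaction energy of -5.0 kcal/mol in electronic energy between the separate, relaxed molecules of the two sides at B3LYP-D3(BJ)/def2-SVP in the gas phase.

The first single point keeps the basis set and comes to a 32.8 kcal/mol barrier in electronic energy above the separated molecules at B3LYP/def2-SVP//B3LYP-D3(BJ)/def2-SVP in the gas phase. Beside it stands a reaction energy of 3.4 kcal/mol in electronic energy between the separate, relaxed molecules of the two sides at B3LYP/def2-SVP//B3LYP-D3(BJ)/def2-SVP in the gas phase. In electronic energy in the gas phase, the change from B3LYP-D3(BJ)/def2-SVP to B3LYP/def2-SVP//B3LYP-D3(BJ)/def2-SVP raises the barrier, counted from the separated molecules, by 9.5 kcal/mol.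

Another functional with its own basis set comes next, with a 22.1 kcal/mol barrier in electronic energy above the separated molecules at PBE0-D3(BJ)/def2-TZVP//B3LYP-D3(BJ)/def2-SVP in the gas phase. Its figure for the two sides is a reaction energy of -11.0 kcal/mol in electronic energy between the separate, relaxed molecules of the two sides at PBE0-D3(BJ)/def2-TZVP//B3LYP-D3(BJ)/def2-SVP in the gas phase. In electronic energy in the gas phase, the change from B3LYP-D3(BJ)/def2-SVP to PBE0-D3(BJ)/def2-TZVP//B3LYP-D3(BJ)/def2-SVP lowers the barrier, counted from the separated molecules, by 1.2 kcal/mol.

Two further single points share one functional and differ in basis set. The first of this pair yields a 24.1 kcal/mol barrier in electronic energy above the separated molecules at M06-2X/6-311+G(d,p)//B3LYP-D3(BJ)/def2-SVP in the gas phase, and its two sides stand at a reaction energy of -9.7 kcal/mol in electronic energy between the separate, relaxed molecules of the two sides at M06-2X/6-311+G(d,p)//B3LYP-D3(BJ)/def2-SVP in the gas phase. In electronic energy in the gas phase, the change from B3LYP-D3(BJ)/def2-SVP to M06-2X/6-311+G(d,p)//B3LYP-D3(BJ)/def2-SVP moves the barrier, counted from the separated molecules, by 0.8 kcal/mol, which counts as about the same.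

The second of the pair yields a 26.4 kcal/mol barrier in electronic energy above the separated molecules at M06-2X/def2-TZVP//B3LYP-D3(BJ)/def2-SVP in the gas phase, with a reaction energy of -6.9 kcal/mol in electronic energy between the separate, relaxed molecules of the two sides at M06-2X/def2-TZVP//B3LYP-D3(BJ)/def2-SVP in the gas phase. In electronic energy in the gas phase, the change from B3LYP-D3(BJ)/def2-SVP to M06-2X/def2-TZVP//B3LYP-D3(BJ)/def2-SVP raises the barrier, counted from the separated molecules, by 3.1 kcal/mol.

One level remains, and it returns to the basis set of the first of that pair. There the calculation arrives at a 26.8 kcal/mol barrier in electronic energy above the separated molecules at ωB97X-D/6-311+G(d,p)//B3LYP-D3(BJ)/def2-SVP in the gas phase, with a reaction energy of -9.4 kcal/mol in electronic energy between the separate, relaxed molecules of the two sides at ωB97X-D/6-311+G(d,p)//B3LYP-D3(BJ)/def2-SVP in the gas phase. In electronic energy in the gas phase, the change from B3LYP-D3(BJ)/def2-SVP to ωB97X-D/6-311+G(d,p)//B3LYP-D3(BJ)/def2-SVP raises the barrier, counted from the separated molecules, by 3.5 kcal/mol.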